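Start with the drawing: `CC(C)(C)OC(=O)[C:1](=[CH2:6])[CH2:7][S@@:4](C)=[O:8]>>CC(C)(C)OC(=O)[C:1]([CH2:6][O:8][S:4]C)=[CH2:7]`. On the left, C1 carries the tert-butyl ester group and is doubly bonded to the methylene end C6. C1 is also joined to C7, and C7 is joined to S4. S4 bears a methyl group and O8, so the sulfur stands one carbon away from the double bond. On the right, O8 links C6 to S4, and S4 still bears its methyl group. What must change? C6-O8 forms and C7-S4 breaks. C1-C7 rises to a double bond, C6-C1 drops to a single bond, and S4-O8 drops to a single bond.

The step drawn here, read from left to right, is a [2,3]-sigmatropic rearrangement of an allylic sulfoxide or selenoxide (the Mislow-Evans type).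

Where does the geometry come from? The saddle point and the minima on both sides were optimised at B3LYP-D3(BJ)/def2-SVP in the gas phase. At the saddle point the reacting atoms form a ring of five atoms. Every other level you meet here is a single point on those structures. So three questions are open. How high is the barrier at each level? What is the reaction energy at each level? And how far does each barrier differ from the one at the geometry's own level?

One convention before any number: unless something else is named, an energy here is an electronic energy at B3LYP-D3(BJ)/def2-SVP in the gas phase and a barrier is counted from the reactant at its lowest located minimum.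

Take the barrier. The calculation gives a barrier of 15.1 kcal/mol in electronic energy above the reactant at its lowest located minimum at B3LYP-D3(BJ)/def2-SVP in the gas phase. What about the next level? There you read a barrier of 21.1 kcal/mol in electronic energy above the reactant at its lowest located minimum at B3LYP-D3(BJ)/def2-TZVP//B3LYP-D3(BJ)/def2-SVP in the gas phase. Next comes a barrier of 23.5 kcal/mol in electronic energy above the reactant at its lowest located minimum at PBE0-D3(BJ)/def2-TZVP//B3LYP-D3(BJ)/def2-SVP in the gas phase. A further single point brings a barrier of 26.0 kcal/mol in electronic energy above the reactant at its lowest located minimum at ωB97M-V/def2-TZVP//B3LYP-D3(BJ)/def2-SVP in the gas phase. Two levels remain, and they share a name. One of them gives a barrier of 20.1 kcal/mol in electronic energy above the reactant at its lowest located minimum at ωB97X-D/def2-SVP//B3LYP-D3(BJ)/def2-SVP in the gas phase. The other gives a barrier of 26.7 kcal/mol in electronic energy above the reactant at its lowest located minimum at ωB97X-D/def2-TZVP//B3LYP-D3(BJ)/def2-SVP in the gas phase.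

Now turn to the product. What separates it from the reactant? The geometry's own level gives a reaction energy of -6.3 kcal/mol in electronic energy between the reactant and the product, each at its lowest located minimum at B3LYP-D3(BJ)/def2-SVP in the gas phase. The next level gives a reaction energy of 5.8 kcal/mol in electronic energy between the reactant and the product, each at its lowest located minimum at B3LYP-D3(BJ)/def2-TZVP//B3LYP-D3(BJ)/def2-SVP in the gas phase. Then you have a reaction energy of 7.1 kcal/mol in electronic energy between the reactant and the product, each at its lowest located minimum at PBE0-D3(BJ)/def2-TZVP//B3LYP-D3(BJ)/def2-SVP in the gas phase. The following single point brings a reaction energy of 3.7 kcal/mol in electronic energy between the reactant and the product, each at its lowest located minimum at ωB97M-V/def2-TZVP//B3LYP-D3(BJ)/def2-SVP in the gas phase. The remaining pair opens with a reaction energy of -7.6 kcal/mol in electronic energy between the reactant and the product, each at its lowest located minimum at ωB97X-D/def2-SVP//B3LYP-D3(BJ)/def2-SVP in the gas phase. It closes with a reaction energy of 5.1 kcal/mol in electronic energy between the reactant and the product, each at its lowest located minimum at ωB97X-D/def2-TZVP//B3LYP-D3(BJ)/def2-SVP in the gas phase.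

Now set each barrier against the geometry's own level, in the same order. Going from B3LYP-D3(BJ)/def2-SVP to B3LYP-D3(BJ)/def2-TZVP//B3LYP-D3(BJ)/def2-SVP, in electronic energy in the gas phase, raises the barrier, counted from the reactant at its lowest located minimum, by 6.0 kcal/mol. Next, going from B3LYP-D3(BJ)/def2-SVP to PBE0-D3(BJ)/def2-TZVP//B3LYP-D3(BJ)/def2-SVP, in electronic energy in the gas phase, raises the barrier, counted from the reactant at its lowest located minimum, by 8.4 kcal/mol. Then, going from B3LYP-D3(BJ)/def2-SVP to ωB97M-V/def2-TZVP//B3LYP-D3(BJ)/def2-SVP, in electronic energy in the gas phase, raises the barrier, counted from the reactant at its lowest located minimum, by 10.9 kcal/mol. For the remaining pair, going from B3LYP-D3(BJ)/def2-SVP to ωB97X-D/def2-SVP//B3LYP-D3(BJ)/def2-SVP, in electronic energy in the gas phase, raises the barrier, counted from the reactant at its lowest located minimum, by 5.0 kcal/mol. And going from B3LYP-D3(BJ)/def2-SVP to ωB97X-D/def2-TZVP//B3LYP-D3(BJ)/def2-SVP, in electronic energy in the gas phase, raises the barrier, counted from the reactant at its lowest located minimum, by 11.6 kcal/mol.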